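In `[H]/N=[C:5](\C/[CH:7]=[N:9]/O)[NH2:1]>>[H]/N=[C:5]1\C[C@H:7]([NH2:1])[N:9]1O` the bonds to be made are N1-C7 and C5-N9, and the bond to be broken is C5-N1. Steps of two public data sets, computed anew, with the same pattern of forming, breaking and order-changing bonds between the same elements make up its class.

What is the starting molecule? It has an open chain of three carbons with a nitrogen function at each end. C5 is an amidine carbon: it carries the amino nitrogen N1 with its two hydrogens, a doubly bonded imino nitrogen with its one hydrogen, and a methylene group. That methylene group links C5 to C7. C7 is an oxime carbon: it carries one hydrogen and a double bond to N9, and N9 carries a hydroxyl group.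

Which atoms change partners? The amino nitrogen N1 parts from C5 as C5-N1 breaks, and it gains C7 as its new partner as N1-C7 forms. C5 is then joined to the oxime nitrogen, as C5-N9 forms in the same step. C7-N9 drops to a single bond.

Where do these changes meet? Each changing bond joins two of the same four atoms: N1 to C5, C5 to N9, N9 to C7 and C7 to N1. At the saddle point the reacting atoms form a ring of four atoms. The methylene carbon, the imino nitrogen and the hydroxyl group keep their bonds as drawn on both sides.

What is new in the product? It has a four-membered ring made of C5, the methylene carbon, C7 and N9. C5 bears the imino group outside the ring, C7 bears the amino group of N1 and one hydrogen and is a stereocentre as drawn, and N9 bears the hydroxyl group.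

Counted from the minimum at the reactant end of the path: electronic energies, gas phase, geometries from B3LYP-D3(BJ)/def2-SVP throughout. From B3LYP/def2-SVP to B3LYP-D3(BJ)/def2-SVP this step's barrier goes from 86.5 kcal/mol to 85.8 kcal/mol: by -0.7 kcal/mol. Of its class 101 steps are computed alike: for them that move has a median of -0.6 kcal/mol, and eight of ten lie between -1.7 kcal/mol and +0.2 kcal/mol: this step lies inside that span. The barrier at B3LYP/def2-SVP with the class's median added came within 1.1 kcal/mol of the barrier at B3LYP-D3(BJ)/def2-SVP in eight of ten or more of these steps: allow for as much on a next step of the class. For this step too the sum came within the allowance: 85.9 kcal/mol, 0.1 kcal/mol from its barrier at B3LYP-D3(BJ)/def2-SVP; taken as it is, the barrier at B3LYP/def2-SVP misses that at B3LYP-D3(BJ)/def2-SVP by 0.7 kcal/mol; this step is itself among the 101 steps counted.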